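How high is the barrier in this step, and what does its transition state look like?

Let us begin with what the forecaster could see, and what it could not. It had the structures, the bonds that change, the level and the medium in front of it. It had no number from the calculation. Here is the step as drawn: `C[C:1](C)([CH2:6]CC#N)[N+:9](C)(C)[O-:4]>>C[C:1](C)=[CH:6]CC#N.C[N:9](C)[OH:4]`. The step drawn here, read from left to right, is a Cope elimination.

Read the left side atom by atom. C1 carries two methyl groups and is bonded to C6 and to N9. N9 carries two further methyl groups and O4, with a formal positive charge on N9 and a formal negative charge on O4. C6 carries H6, and a chain ending in the cyano group hangs from C6. On the right, C1-N9 breaks, H6-C6 breaks and H6-O4 forms. C6-C1 rises to a double bond, and two separate molecules stand on that side.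

From these structures the forecaster reasoned its way toward a path. It pictured O4 taking H6 from C6 in one cyclic motion while the carbon-nitrogen bond would break. The forecaster argued that a strong carbon-hydrogen bond would have to break with only partial compensation from the new oxygen-hydrogen bond. It reasoned that the tertiary center at C1 should help the carbon-nitrogen bond break. The developing double bond should help as well. The forecaster judged that the cyano group would have a small net effect. It weighed these points and guessed a figure for the electronic barrier. It expected C1-N9 to be stretched considerably at the transition state. H6-C6 should be stretched too, with the hydrogen roughly midway between carbon and oxygen. The forecaster concluded that this balance of breaking and forming would place the transition state centrally.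

Now the calculation can speak. Unless something else is named, barriers are counted from the reactant at its lowest located minimum and given in electronic energy, in the gas phase, at ωB97M-V/def2-TZVP//B3LYP-D3(BJ)/def2-SVP. For this step the climb comes out as a 25.7 kcal/mol barrier at ωB97M-V/def2-TZVP//B3LYP-D3(BJ)/def2-SVP in the gas phase, in electronic energy, above the reactant at its lowest located minimum. The blind forecast of 27.0 kcal/mol for the barrier in electronic energy above the reactant at its lowest located minimum at ωB97M-V/def2-TZVP//B3LYP-D3(BJ)/def2-SVP in the gas phase came out 1.3 kcal/mol too high, which counts as a hit. The step as a whole carries a 4.6 kcal/mol reaction energy at ωB97M-V/def2-TZVP//B3LYP-D3(BJ)/def2-SVP in the gas phase, in electronic energy, between the separate, relaxed molecules of the two sides.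

Next comes the saddle point itself, a structure with a single imaginary frequency of 876i cm-1. Take the carbon side of the moving hydrogen. The path opens with an H6-C6 distance of 1.10 Å at the reactant end of the path, and the optimised structure has an H6-C6 distance of 1.30 Å at the transition state. The forecast of 1.35 Å for H6-C6 came out 0.05 Å too long, which counts as a hit. On the oxygen side, the saddle structure shows an H6-O4 distance of 1.30 Å, and the path ends with an H6-O4 distance of 0.97 Å at the product end of the path. Now the bond to nitrogen. The path opens with a C1-N9 distance of 1.60 Å at the reactant end of the path, and the computed saddle structure has a C1-N9 distance of 2.19 Å at the transition state. The forecast of 2.10 Å for C1-N9 came out 0.09 Å too short, which counts as a hit.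

What remains is the look of the transition state as a whole. By bond order is meant the Wiberg bond order in the IAO basis, by charge the IAO charge, at B3LYP-D3(BJ)/def2-SVP. The computed structure has H6-O4 with a bond order of 0.38 at the transition state, H6-C6 with a bond order of 0.51 and C1-N9 with a bond order of 0.36. Between the two carbons stands C6-C1 with a bond order of 1.27. On O4 the path has -0.70 e on O4 at the reactant end of the path, and then -0.50 e on O4 at the transition state. The motion across the saddle can be read as well: of the stretching of the three forming and breaking bonds in the imaginary mode, H6-O4 makes up 55%, and of the stretching of the three forming and breaking bonds in the imaginary mode, C1-N9 makes up 1%. H6-C6 and H6-O4 are about equally far along at the transition state. C1-N9 stands at 56% of its change in bond order at the transition state. On average the three forming and breaking bonds stand at 48% of their change in bond order. The blind forecast that the transition state would be central holds: this is a central transition state.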